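`COc1ccccc1[N+:7]([CH-:9][C:2](C)=[CH2:5])=[CH2:4]>>COc1ccccc1[N:7]1[CH:9]=[C:2](C)[CH2:5][CH2:4]1`

`C[C:2](=[CH2:5])[CH-:9][N+:7](c1ccc(C#N)cc1)=[CH2:4]>>C[C:2]1=[CH:9][N:7](c2ccc(C#N)cc2)[CH2:4][CH2:5]1`

Each of the two reactions drawn here, read from left to right, is a 1,5-electrocyclisation of a C-vinyl azomethine ylide.

Same in both reactions: a nitrogen, N7, carries an aryl ring and is joined by a double bond to a methylene end, C4. Its third neighbour is C9, the drawn carbanion carbon. N7 bears the positive formal charge, C9 the negative one. C9 is bonded to C2, and C2 carries a methyl group and a double bond to a second methylene end, C5. Each reactant is therefore an open chain running C4, N7, C9, C2, C5. The one new bond is C4-C5, and no bond breaks. In the same step, N7-C4 drops to a single bond, C2-C5 drops to a single bond and C9-C2 rises to a double bond.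

Each product is a neutral five-membered ring of one nitrogen and four carbons. Its double bond is C9-C2, with C9 attached to N7 and the methyl group on C2.

The one change is the aryl group on N7. N7 keeps its three neighbours and is bonded directly to C4, an end of the new bond. The 2-methoxyphenyl member has a methoxy group on the ring carbon beside the one attached to N7. The 4-cyanophenyl member has a cyano group on the ring carbon opposite that one.

The geometries come from B3LYP-D3(BJ)/def2-SVP for both kinds of energy, the harmonic frequencies from the same level; no lower barrier is named where the two lie within 1.0 kcal/mol; the two barriers have the same kind of zero: the reactant at its lowest located minimum; the barriers are given at B3LYP-D3(BJ)/def2-SVP, in the gas phase, all of them; a free energy here means 298.15 K and an ideal gas at 1 atm for every molecule.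

The 2-methoxyphenyl member's barrier stands at 8.8 kcal/mol and the 4-cyanophenyl member's at 7.4 kcal/mol in electronic energy, a gap of 1.4 kcal/mol with the 4-cyanophenyl member as the lower.

In free energy the calculation gives 9.9 kcal/mol for the 2-methoxyphenyl member and 8.2 kcal/mol for the 4-cyanophenyl member, a gap of 1.7 kcal/mol with the 4-cyanophenyl member as the lower.

Between electronic energy and free energy the two barriers move by +1.1 kcal/mol (the 2-methoxyphenyl member) and +0.8 kcal/mol (the 4-cyanophenyl member); taken as the 4-cyanophenyl member's barrier less the 2-methoxyphenyl member's, the gap is -1.4 kcal/mol in electronic energy and -1.7 kcal/mol in free energy, a move of 0.3 kcal/mol.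

Across 123 counted pairs of 79 reactions in this class, barriers move by 0.3 kcal/mol in the median, gaps by 0.3 kcal/mol, each taken without its sign; in eight of ten pairs the gap moves by 0.6 kcal/mol at most; of the 61 pairs whose gap is called in electronic energy, the order in free energy is the same in 58, the reverse in none and too close to call in 3; this pair is one of those counted.

With a further pair of the class in view, the gap in electronic energy stands for the gap in free energy, give or take 0.6 kcal/mol in eight cases of ten; the barriers themselves move no further in this class: 0.3 kcal/mol in the median against 0.3 kcal/mol; none of these numbers says how accurate the harmonic treatment is.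

With 0.3 kcal/mol, the move of this pair's gap lies within the allowance of 0.6 kcal/mol; the pair's order holds: the 4-cyanophenyl member has the lower barrier in electronic energy and in free energy.

How often such an estimate holds was counted on some computed cases of the class; for further cases it may hold less often.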